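I start with the drawing. The reactant `CN(C)C(=O)[C@@H:4]1[CH2:8][O:9][C:5]1=O` holds a four-membered ring. C4 carries the dimethylamide group and one hydrogen. C5 is the carbonyl carbon of the ring. C8 is a methylene end, bonded to O9. So the groups are settled.

Now the bonds. C4-C8 breaks. O9-C5 breaks. C4-C5 rises to a double bond, and C8-O9 rises to a double bond. The ring falls into two pieces, the ketene `CN(C)C(=O)C=C=O` and formaldehyde `C=O`. I commit to that picture.

What should this cost? The forecaster argued that the ester-type O9-C5 bond would be strong. It thought a four-center cleavage of this kind would be forbidden, probably mistakenly, since one that gives a ketene is usually regarded as thermally allowed. It expected the dimethylamide group on C4 to conjugate with the growing pi system and to lower the barrier somewhat. The forecaster reasoned that opening the small ring would release energy. It concluded that sigma bonds traded for pi bonds would still leave the reaction endothermic overall.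

Now I need a convention before any energy. Unless something else is named, an energy here is an electronic energy at ωB97M-V/def2-TZVP on geometries from B3LYP-D3(BJ)/def2-SVP in the gas phase, and a barrier is counted from the reactant at its lowest located minimum.

The saddle point comes out at a barrier of 63.1 kcal/mol in electronic energy above the reactant at its lowest located minimum at ωB97M-V/def2-TZVP//B3LYP-D3(BJ)/def2-SVP in the gas phase. On that height, the blind forecast of 52.0 kcal/mol for the barrier in electronic energy above the reactant at its lowest located minimum at ωB97M-V/def2-TZVP//B3LYP-D3(BJ)/def2-SVP in the gas phase came out 11.1 kcal/mol too low.

Next, the far end of the step. For the separated ketene and formaldehyde the calculation arrives at a 34.6 kcal/mol reaction energy in electronic energy between the separate, relaxed molecules of the two sides at ωB97M-V/def2-TZVP//B3LYP-D3(BJ)/def2-SVP in the gas phase. The blind forecast of 26.0 kcal/mol for the reaction energy in electronic energy between the separate, relaxed molecules of the two sides at ωB97M-V/def2-TZVP//B3LYP-D3(BJ)/def2-SVP in the gas phase came out 8.6 kcal/mol too low.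

Back to the barrier, because one saddle point carries several numbers. I walk through the kinds of energy in turn. With the vibrational ground state included, I write down a barrier of 59.7 kcal/mol in electronic energy with zero-point energy above the reactant at its lowest located minimum at ωB97M-V/def2-TZVP//B3LYP-D3(BJ)/def2-SVP in the gas phase.

The enthalpy of activation is the enthalpy difference between the transition state and the reactant, which means electronic energy with zero-point and thermal corrections. Here I note a barrier of 60.1 kcal/mol in enthalpy above the reactant at its lowest located minimum at ωB97M-V/def2-TZVP//B3LYP-D3(BJ)/def2-SVP in the gas phase.

Going from electronic energy to free energy (harmonic, 1 atm) at B3LYP-D3(BJ)/def2-SVP in the gas phase lowers the barrier, counted from the reactant at its lowest located minimum, by 3.8 kcal/mol. The harmonic value is a barrier of 59.3 kcal/mol in free energy (harmonic, 1 atm) above the reactant at its lowest located minimum at ωB97M-V/def2-TZVP//B3LYP-D3(BJ)/def2-SVP in the gas phase. Next I switch the treatment of the low modes and get a barrier of 59.3 kcal/mol in free energy (low modes after Grimme, 1 atm) above the reactant at its lowest located minimum at ωB97M-V/def2-TZVP//B3LYP-D3(BJ)/def2-SVP in the gas phase. Then I switch the standard state and get a barrier of 59.3 kcal/mol in free energy (low modes after Grimme, 1 M) above the reactant at its lowest located minimum at ωB97M-V/def2-TZVP//B3LYP-D3(BJ)/def2-SVP in the gas phase.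

One question remains: where does the count start? There is one reactant, so there are no partners to separate. I take the end of the path itself as the zero and read a barrier of 63.1 kcal/mol in electronic energy above the minimum at the reactant end of the path at ωB97M-V/def2-TZVP//B3LYP-D3(BJ)/def2-SVP in the gas phase.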